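Which bonds change in `N#CC[C:2]#[N+:1][S-:8].c1csc([CH:5]=[O:3])c1>>N#CC[C:2]1=[N:1][S:8][O:3][C@@H:5]1c1cccs1`, and what margin do I keep on its computed numbers?

Two new single bonds have to be made, C2-C5 and S8-O3, and no bond has to be broken outright. As drawn, from left to right, this step is a 1,3-dipolar cycloaddition of a nitrile sulfide to a carbonyl group. This way round is one of two ways in which these two partners could add; calculation alone does not settle which way such partners take in an experiment.

Take the left side. One partner, `N#CC[C:2]#[N+:1][S-:8]`, is the nitrile sulfide: C2 is triply bonded to N1, N1 carries a formal positive charge, and the terminal atom S8 carries a formal negative charge. C2 also bears a methylene group that ends in a cyano group. The other partner, `[O:3]=[CH:5]c1cccs1`, is an aldehyde: C5 is double-bonded to O3, holds one hydrogen, and is attached to a thiophene ring at the carbon next to the ring sulfur.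

On the right stands `N#CC[C:2]1=[N:1][S:8][O:3][C@@H:5]1c1cccs1`, one neutral molecule with a new five-membered ring. That ring runs C2, N1, S8, O3, C5. C5-O3 drops to a single bond. C2-N1, triple on the left, is double on the right. N1 and S8 carry no formal charge here. C5 now bears four different groups, namely hydrogen, O3, C2 and the thiophene ring, and is drawn with one configuration.

The comparison is of electronic energies in the gas phase; one set of geometries, optimised at B3LYP-D3(BJ)/def2-SVP, serves both levels; reaction energies are differences between the separate, relaxed molecules of the two sides. At B3LYP-D3(BJ)/def2-SVP this step's reaction energy is -16.2 kcal/mol; at ωB97M-V/def2-TZVP it is -28.4 kcal/mol; the shift is -12.2 kcal/mol. Among the 63 steps counted for this class, shifts run from -10.0 kcal/mol to -6.9 kcal/mol in eight cases of ten, with a median of -8.3 kcal/mol; this step is not among those counted; it lies under that span. On a further step of the class, the class's rule gives that step's reaction energy at ωB97M-V/def2-TZVP as the one at B3LYP-D3(BJ)/def2-SVP less 8.3 kcal/mol, allowing 1.7 kcal/mol, as far as that span reaches from the median; the margin tells how well the one level can stand in for the other in this class, not how accurate either is. On this step: -16.2 kcal/mol less 8.3 kcal/mol gives -24.5 kcal/mol; the value computed at ωB97M-V/def2-TZVP is -28.4 kcal/mol, 3.9 kcal/mol away, outside the margin.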